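`c1coc([C:7]([O:4][CH2:3][CH:6]=[CH2:9])=[S:2])n1>>c1coc([C:7](=[O:4])[S:2][CH2:9][CH:6]=[CH2:3])n1` and `CC(C)[C:7]([O:4][CH2:3][CH:6]=[CH2:9])=[S:2]>>CC(C)[C:7](=[O:4])[S:2][CH2:9][CH:6]=[CH2:3]`.

The pair shown is made of two reactions of a single class: from left to right as drawn, a [3,3] rearrangement of an O-allylic thiono compound to the S-allylic thiolo compound, drawn as one step each time.

Same in both reactions: the six labelled atoms S2, C7, O4, C3, C6 and C9, and how they are joined on each side. On the left-hand side, the oxazol-2-yl member and the isopropyl member each have C7 double-bonded to S2 and single-bonded to O4. O4 carries an allyl chain: C3 is the methylene end attached to O4, C6 the middle carbon, and C9 the terminal alkene carbon. On the right-hand side stands the thiolo compound, with the allyl chain on S2 through C9. New on the right-hand side is the bond S2-C9, and O4-C3 is gone. C7-O4 rises to a double bond. S2-C7 drops to a single bond. C3-C6 rises to a double bond. C6-C9 drops to a single bond. The one group that changes is the substituent on C7. In the oxazol-2-yl member it is a five-membered ring holding oxygen and nitrogen, joined through the ring carbon between those two atoms. In the isopropyl member it is a carbon bearing two methyl groups. On both sides of both reactions, this group sits directly on C7, an atom whose bonds change.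

Both reaction energies are defined alike: the difference between the reactant and the product, each at its lowest located minimum, with the left-hand side subtracted; the four numbers rest on the structures optimised at B3LYP-D3(BJ)/def2-SVP, on which the harmonic frequencies are computed at the same level; lower means more negative or less positive, and a lower member is named only where the two differ by more than 1.0 kcal/mol; neither the level nor the medium changes: each number is a reaction energy at B3LYP-D3(BJ)/def2-SVP in the gas phase; free energy is meant at 298.15 K, with each molecule as an ideal gas at 1 atm.

Taken in electronic energy, the reaction energy is -10.8 kcal/mol in the oxazol-2-yl member's case and -12.3 kcal/mol in the isopropyl member's; the isopropyl member's reaction energy is the lower of the two, by 1.5 kcal/mol.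

The oxazol-2-yl member has a reaction energy of -11.7 kcal/mol in free energy, the isopropyl member one of -14.3 kcal/mol; the difference comes to 2.6 kcal/mol, and the lower value belongs to the isopropyl member.

The difference, the isopropyl member's reaction energy less the oxazol-2-yl member's, is itself a reaction energy: that of a formal exchange, the isopropyl member's reaction run forwards and the oxazol-2-yl member's run backwards.

On going from electronic energy to free energy the reaction energy of the oxazol-2-yl member shifts by -0.9 kcal/mol, the one of the isopropyl member by -2.0 kcal/mol; the difference between the two changes by 1.1 kcal/mol, from -1.5 kcal/mol to -2.6 kcal/mol.

Within the class (143 counted pairs from 121 reactions), by size, reaction energies shift by 0.8 kcal/mol in the median and differences change by 0.5 kcal/mol; eight in ten differences change by no more than 1.2 kcal/mol; a lower member can be named in electronic energy in 64 pairs: in free energy the same member is lower in 47, the other in 1, and the call is too close in 16; this pair is part of that count.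

If the pair is a new one of this class, no correction is applied: the difference in electronic energy is taken over in free energy, and eight times out of ten that misses by 1.2 kcal/mol or less; the ranking is kept in 47 of 64 ranked pairs; single reaction energies are shifted more, but less than twice as much: 0.8 kcal/mol against 0.5 kcal/mol in the median; the accuracy of the harmonic treatment is not what these counts test.

Held against that rule, this pair's difference changes by 1.1 kcal/mol, within the rule's 1.2 kcal/mol; in electronic energy as in free energy, the lower reaction energy belongs to the isopropyl member.

How often such an estimate holds was counted on some computed cases of the class; for further cases it may hold less often.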